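Take a look at what is drawn, class: `c1cc[c:2]([N+:9]#[C-:6])c(C2CCCC2)c1>>c1cc[c:2]([C:6]#[N:9])c(C2CCCC2)c1`. On the left, C2 is a carbon of a benzene ring, and it is bonded to N9. N9 carries a formal plus charge and is joined by a triple bond to C6, the terminal atom, which carries a formal minus charge. The ring position next to C2 bears a cyclopentyl group. On the right, C2 is bonded to C6, and C6 is joined by a triple bond to N9, which now stands at the end with neither atom formally charged. So which bonds change? C2-C6 forms and C2-N9 breaks, in the same step. The cyclopentyl group is drawn unchanged on both sides.

The step drawn here, read from left to right, is a rearrangement of an isocyanide to a nitrile.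

Now the questions for today. How high is the barrier of this step? When you say "the barrier", which number do you mean? How far does that number move when you change the kind of energy, and how far when you keep the structures and change the level of theory?

You need a reference before any number. Barriers are counted from the reactant at its lowest located minimum; unless something else is named they are given in electronic energy, in the gas phase, at ωB97M-V/def2-TZVP//B3LYP-D3(BJ)/def2-SVP. For this step the calculation gives a 36.8 kcal/mol barrier in electronic energy above the reactant at its lowest located minimum at ωB97M-V/def2-TZVP//B3LYP-D3(BJ)/def2-SVP in the gas phase.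

Start from that bare electronic energy and go through the kinds of energy one at a time. Zero-point energy is the vibrational energy that a molecule keeps even at absolute zero. With that term included, you have a 35.1 kcal/mol barrier in electronic energy with zero-point energy above the reactant at its lowest located minimum at ωB97M-V/def2-TZVP//B3LYP-D3(BJ)/def2-SVP in the gas phase. What about enthalpy? Here you find a 34.9 kcal/mol barrier in enthalpy above the reactant at its lowest located minimum at ωB97M-V/def2-TZVP//B3LYP-D3(BJ)/def2-SVP in the gas phase. Free energy is next, and it comes out as a 35.2 kcal/mol barrier in free energy (harmonic, 1 atm) above the reactant at its lowest located minimum at ωB97M-V/def2-TZVP//B3LYP-D3(BJ)/def2-SVP in the gas phase. And the low modes? Treating them separately gives a 35.4 kcal/mol barrier in free energy (low modes after Grimme, 1 atm) above the reactant at its lowest located minimum at ωB97M-V/def2-TZVP//B3LYP-D3(BJ)/def2-SVP in the gas phase. What does the standard state do? The harmonic treatment now shows a 35.2 kcal/mol barrier in free energy (harmonic, 1 M) above the reactant at its lowest located minimum at ωB97M-V/def2-TZVP//B3LYP-D3(BJ)/def2-SVP in the gas phase. The treatment of the low modes shows a 35.4 kcal/mol barrier in free energy (low modes after Grimme, 1 M) above the reactant at its lowest located minimum at ωB97M-V/def2-TZVP//B3LYP-D3(BJ)/def2-SVP in the gas phase.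

Now hold the structures still and change the level. Keeping the structures of the saddle point and of the minima on both sides as B3LYP-D3(BJ)/def2-SVP gave them, the barrier in electronic energy above the reactant at its lowest located minimum in the gas phase is 41.9 kcal/mol at B3LYP-D3(BJ)/def2-SVP, 37.0 kcal/mol at M06-2X/6-311+G(d,p), 37.6 kcal/mol at PBE0-D3(BJ)/def2-TZVP, 41.8 kcal/mol at ωB97X-D/def2-SVP and 36.8 kcal/mol at ωB97M-V/def2-TZVP. How do these stand against the level that made the geometries? Taking them in turn, set against B3LYP-D3(BJ)/def2-SVP, M06-2X/6-311+G(d,p)//B3LYP-D3(BJ)/def2-SVP lowers the barrier, counted from the reactant at its lowest located minimum, by 4.9 kcal/mol, both in electronic energy in the gas phase. Next, set against B3LYP-D3(BJ)/def2-SVP, PBE0-D3(BJ)/def2-TZVP//B3LYP-D3(BJ)/def2-SVP lowers the barrier, counted from the reactant at its lowest located minimum, by 4.3 kcal/mol, both in electronic energy in the gas phase. Then, set against B3LYP-D3(BJ)/def2-SVP, ωB97X-D/def2-SVP//B3LYP-D3(BJ)/def2-SVP moves the barrier, counted from the reactant at its lowest located minimum, by 0.1 kcal/mol, which counts as about the same, both in electronic energy in the gas phase.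

Where does the step lead? The step shows a reaction energy of -19.5 kcal/mol in electronic energy between the minima at the two ends of the path at B3LYP-D3(BJ)/def2-SVP in the gas phase. It also shows a reaction energy of -20.1 kcal/mol in electronic energy between the minima at the two ends of the path at ωB97M-V/def2-TZVP//B3LYP-D3(BJ)/def2-SVP in the gas phase.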